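The step reads: `[Au+:1]<-1(<-[P](C2CCCCC2)(C2CCCCC2)C2CCCCC2)<-[C:3](CN[C:2](C[C@@H]2/C(=C(\C=C\c3ccccc3)O)C(=O)C=CC2)=[O:4])#[CH:5]1>>[Au:1](/[CH:5]=[C:3]1/[O:4][C:2](C[C@H]2CC=CC(/C2=C(O)/C=C/c2ccccc2)=O)=[NH+]C1)<-[P](C1CCCCC1)(C1CCCCC1)C1CCCCC1`. In the drawing C3-O4 forms, and Au1-C3 breaks. What happens here is the closure of a five-membered ring by an amide oxygen on a gold-bound alkyne. In the starting complex Au1 carries tricyclohexylphosphine, and the same metal carries the terminal alkyne side-on through C3 and C5. The source of both energies and geometries is OrbMol v2, a neural network potential. A methylene and the amide nitrogen tether C3 to C2, which bears O4, and beyond C2 a second methylene leads to a cyclohexenone ring with an exocyclic enol and a styryl group. This is a single step of the cycle, from a complex treated as already formed. The complex holds one positive charge overall, and the counterion was left out.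

The forecaster had the drawing, the kind of step, the method and a note on the starting form, but no number. The forecaster took the tricyclohexylphosphine for a strong, bulky donor that left the gold cation less electrophilic than an aryl phosphine or phosphite would, activating the alkyne only moderately and pushing the barrier up a little, while it also steadied the cationic fragment and favoured a slip toward a single gold-carbon bond at C5. The forecaster judged the amide oxygen O4 a good neutral nucleophile, reasoned that the short tether made the exo closure easy and that the forming ring carried little strain, and left entropy out, as the energies were electronic. Charge was thought to pass from the gold unit onto the amide nitrogen and carbon as a spread-out iminium-like cation, a gain kept moderate with nothing around to solvate it. The enol-dione and styryl groups were treated as distant spectators with at most weak contacts in either minimum. The forecaster expected a low barrier and a clearly exothermic step, with a carbon-oxygen sigma bond and a firm vinyl-gold bond taking the place of a pi bond and a weaker side-on hold. The saddle point was placed early to middling, with C3-O4 still long and Au1-C3 already stretched, as slippage toward C5 was taken to run largely ahead of bond formation.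

At the top C3-O4 is 2.07 Å, at the finish 1.47 Å. The guess of 2.05 Å for C3-O4 at the transition state ended up 0.02 Å too short. Au1-C3 passes from 2.31 Å at the outset to 2.64 Å at the top and to 2.98 Å at the finish. The forecast of 2.65 Å for Au1-C3 at the transition state ended up 0.01 Å too long. Au1-C5 is 2.27 Å at the outset, 2.13 Å at the top and 2.06 Å at the finish. The angle Au1-C5-C3 passes from 76° through 99° at the top to 123°. In the final form, the new ring holds C3, O4, C2, the nitrogen and the methylene carbon, and the gold sits on C5 alone. OrbMol v2 imitates ωB97M-V/def2-TZVPD, and a small network taught at that level on like steps corrected the electronic energies. C5-C3 goes from 1.22 Å through 1.25 Å at the top to 1.31 Å; at the top O4-C2 comes to 1.24 Å; it is 1.22 Å at the outset and 1.29 Å at the finish. Gas-phase electronic energy is meant, measured from the starting minimum. The step requires a climb of 6.2 kcal/mol to the saddle point. The barrier is that of one starting conformer. For the barrier the forecast came to 11.0 kcal/mol, 4.8 kcal/mol too high. Counted from the start, the final form is 8.3 kcal/mol lower. The profile also gives 14.5 kcal/mol for the reverse step. The forecast of -12.0 kcal/mol for the end minus the start was 3.7 kcal/mol too low.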